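`CO[C:1]([CH:6]=[CH2:7])=[CH2:3].C[C:4](c1ccccc1)=[S:5]`

Six atoms, C1, C6, C7, S5, C4 and C3, make up the ring in which the bonds change, and that ring of reacting atoms belongs to the endo saddle point of the step `CO[C:1]([CH:6]=[CH2:7])=[CH2:3].C[C:4](c1ccccc1)=[S:5]>>CO[C:1]1=[CH:6][CH2:7][S:5][C@:4](C)(c2ccccc2)[CH2:3]1`.

The step drawn here, read from left to right, is a hetero-Diels-Alder reaction of a diene with a thiocarbonyl compound.

The diene, `CO[C:1]([CH:6]=[CH2:7])=[CH2:3]`, is a chain of four carbons, C3, C1, C6 and C7, drawn with the double bonds C3-C1 and C6-C7 joined through the single bond C1-C6. Both ends of the chain are methylene carbons. C6 bears one hydrogen, and C1 carries a methoxy group through its oxygen. The partner, `C[C:4](c1ccccc1)=[S:5]`, is the thiocarbonyl compound: C4 carries a methyl group and a phenyl group and is double-bonded to the terminal sulfur atom S5.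

Each end of the diene meets one end of the carbon-sulfur double bond. The methylene end C3 attaches to the carbon C4, and the methylene end C7 attaches to the sulfur S5: C3-C4 forms, and C7-S5 forms. C3-C1 drops to a single bond, C6-C7 drops to a single bond, and C4-S5 drops to a single bond. C1-C6 rises to a double bond.

The product, `CO[C:1]1=[CH:6][CH2:7][S:5][C@:4](C)(c2ccccc2)[CH2:3]1`, is a six-membered ring containing one sulfur atom. S5 now bears two carbons, C4 now bears four different groups and is drawn as a stereocentre of one configuration, and the methoxy group now stands on a carbon of the ring's double bond.

The class here is one where two molecules meet at the saddle point; the barriers stand above the separated molecules, and B3LYP-D3(BJ)/def2-SVP supplied energies, geometries and harmonic frequencies, for ideal gases at 298.15 K, 1 atm each. A Gibbs free energy of activation adds to the electronic barrier the changes in zero-point energy, thermal enthalpy and, times minus the temperature, entropy. The correction of +15.8 kcal/mol carries this step's electronic barrier, 4.5 kcal/mol, to the barrier in free energy, 20.3 kcal/mol. Taken alone the entropy term amounts to +15.0 kcal/mol; joining two freely moving molecules into one unit at the saddle point trades translation and rotation for vibration. A median correction of +14.7 kcal/mol comes from 148 counted steps of the class; the range +13.8 kcal/mol to +15.8 kcal/mol covers four of five; the step told here lies at the upper end of that range. Add 14.7 kcal/mol to a further step's electronic barrier to estimate its barrier in free energy; of the class's counted steps at least four in five lay within the margin, 1.1 kcal/mol. 4.5 kcal/mol plus 14.7 kcal/mol makes 19.2 kcal/mol; computed: 20.3 kcal/mol; the gap, 1.1 kcal/mol, lies inside the margin.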